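How does the silicon atom with two chlorines end up bonded to the silicon of the ring compound?

Let us take it slowly, beginning with the drawing: `Cl[Si:5]Cl.Clc1cccc([SiH3:6])c1>>Clc1cccc([SiH2:6][SiH:5](Cl)Cl)c1`. As drawn, Si5 carries two chlorine atoms and is bonded to nothing else. Si6 is bonded directly to a benzene ring and carries three hydrogens, one of which is H6. The ring also bears a chlorine atom, in the meta position to Si6. Now read the right-hand side. There Si5 holds four atoms: its two chlorines, the former H6 and Si6. Si6 holds the ring, its two remaining hydrogens and Si5. Notice that H6 stands on both sides of the arrow, on Si6 at the left and on Si5 at the right. Laying the two drawings side by side gives the list of changes: Si5-Si6 forms, Si5-H6 forms, and Si6-H6 breaks. That makes two bonds to form and one to break, and the ring and the chlorine atoms stay as they are drawn.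

As drawn, from left to right, this step is an insertion of a silylene into the Si-H bond of a hydrosilane.

So much can be read from the structures alone. For everything else we turn to the calculation. Here is a word on its conventions: the setting, unless another is named: electronic energy, B3LYP-D3(BJ)/def2-SVP, the gas phase, with a barrier measured from the complex of the two partners. In the same calculation, bond orders are Wiberg bond orders in the IAO basis. The path has a single stage.

Keep your eye on the three atoms Si5, Si6 and H6 as we walk along that path. Once 2% of the stretch of the path in which the bonds change lies behind, the electronic energy at B3LYP-D3(BJ)/def2-SVP in the gas phase has come to 9.6 kcal/mol above the complex of the two partners; Si5-Si6 measures 2.97 Å (bond order 0.14), Si5-H6 measures 1.99 Å (0.20), Si6-H6 measures 1.50 Å (0.75).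

Where does the transition state lie? The transition state comes at 64% of the stretch of the path in which the bonds change. Judged by how far the bond changes have come, the transition state is late.

How high does it stand? The calculation finds a 25.0 kcal/mol barrier at B3LYP-D3(BJ)/def2-SVP in the gas phase, in electronic energy, above the complex of the two partners. The same climb also comes out as a 20.4 kcal/mol barrier at ωB97M-V/def2-TZVP//B3LYP-D3(BJ)/def2-SVP in the gas phase, in electronic energy, above the complex of the two partners.

Now return to Si6-H6, the bond that breaks, and to the two bonds forming at Si5. Once 76% of the stretch of the path in which the bonds change lies behind, the electronic energy at B3LYP-D3(BJ)/def2-SVP in the gas phase has come to 23.1 kcal/mol above the complex of the two partners; Si5-Si6 measures 2.36 Å (bond order 0.78), Si5-H6 measures 1.62 Å (0.71), Si6-H6 measures 1.92 Å (0.19). The point at 76% of that stretch is not the path's end: its energy stands 49.0 kcal/mol above the minimum at the product end of the path. For the whole step, the calculation gives a reaction energy of -25.9 kcal/mol at B3LYP-D3(BJ)/def2-SVP in the gas phase, in electronic energy, between the minima at the two ends of the path.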